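`C=[C:5](C)[CH2:4][NH:7][C:9](C)=O`

Let us put the reactant on the board, `C[C:9](=O)[NH:7]C[C:5](C)=[CH2:1]`, and read it as drawn. N7 carries a hydrogen and sits between two carbons: on one side the carbonyl carbon C9 of an acetyl group, on the other the methylene carbon C4. C4 is bonded to C5, and C5 bears a methyl group and a double bond to the terminal methylene carbon C1. We have an amide nitrogen with an alkene two bonds away, and the acetyl group can be handed to either alkene carbon.

That is the fork. In channel 1, `C[C:9](=O)[NH:7]C[C:5](C)=[CH2:1]>>C[C:9](=O)[CH2:1][C:5]1(C)C[NH:7]1`, N7-C9 breaks, C9-C1 forms and N7-C5 forms, while C5-C1 drops to a single bond. The product `C[C:9](=O)[CH2:1][C:5]1(C)C[NH:7]1` is one molecule with a ring of three atoms made of N7, C4 and C5. In channel 2, `C=[C:5](C)[CH2:4][NH:7][C:9](C)=O>>[NH:7]=[CH2:4].C=[C:5](C)[C:9](C)=O`, N7-C9 breaks as well, C9-C5 forms and C4-C5 breaks, and C4-N7 rises to a double bond. Two molecules stand on the product side, `C=N` and `C=C(C)C(C)=O`. In both channels the reacting atoms form a ring of four atoms at the transition state.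

What would one say from the drawings alone? The forecaster reasoned that both channels must give up the amide bond and that they differ in what is spent beside it. It thought that channel 1 spends only the pi bond of the alkene, which it judged to be comparatively weak. For channel 2 it reasoned that a carbon-carbon single bond would have to be given up too, in a tight four-centre arrangement where overlap should be poor. The forecaster argued that the stable products of channel 2 would help its transition state little. The forecaster expected that channel 1 would have the lower barrier, with a clear gap between the two.

We need energies now, and a convention for them: unless something else is named, an energy here is an electronic energy at B3LYP-D3/TZVP in the gas phase, and a barrier is counted from the reactant as the data set optimised it on its own. The energies are the RGD1 data set's own, at B3LYP-D3/TZVP; the set assigned each saddle point to its reaction with a trained classifier and reports no path followed from any of them at a DFT level; bond orders and charges are ours, at B3LYP-D3(BJ)/def2-SVP on the data set's geometries. On which channel comes out below the other, the blind forecast that channel 1 would have the lower barrier holds: the barrier in electronic energy at B3LYP-D3/TZVP in the gas phase (above the reactant as the data set optimised it on its own) on channel 2, 97.9 kcal/mol, is higher than that on channel 1, 74.8 kcal/mol. Channel 1 has the lower barrier of the two channels told here, and the barrier in electronic energy at B3LYP-D3/TZVP in the gas phase (above the reactant as the data set optimised it on its own) of channel 2 lies 23.1 kcal/mol above that of channel 1. As to the size of that gap, the blind forecast of 12.0 kcal/mol for the gap by which channel 1 would lie below the other, both barriers taken in electronic energy at B3LYP-D3/TZVP in the gas phase (above the reactant as the data set optimised it on its own), came out 11.1 kcal/mol too small.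

Next we look at the two saddle points, one at a time. For channel 1 the optimised structure has lengths of 1.82 Å for C9-C1 and 1.82 Å for N7-C5 and 1.60 Å for N7-C9 at the transition state of channel 1. Before we say how far any bond has come, a word on our measures: bond orders are Wiberg bond orders in the IAO basis and charges are IAO charges, at B3LYP-D3(BJ)/def2-SVP on the data set's geometries. With that in hand, at the transition state of channel 1, C9-C1 is further along than N7-C9. Turning to channel 2, the geometry there shows lengths of 1.88 Å for C9-C5 and 2.02 Å for C4-C5 and 1.71 Å for N7-C9 at the transition state of channel 2. Within this second four-membered array, C9-C5 at the transition state of channel 2, 1.88 Å, is shorter than C4-C5, 2.02 Å. On where the saddle points sit between the two sides, the transition state is central in both channels.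

The one bond that both channels break is N7-C9, and we can set it side by side: N7-C9 at the transition state of channel 2, 1.71 Å, is longer than that bond at the transition state of channel 1, 1.60 Å. The reaction energies can be compared in the same manner: the reaction energy in electronic energy at B3LYP-D3/TZVP in the gas phase (between the molecules of the two sides, each as the data set optimised it on its own) on channel 2, 34.7 kcal/mol, is higher than that on channel 1, 28.2 kcal/mol.

Which N7-C9 distance goes with which barrier in this pair?

In this pair the lower barrier in electronic energy at B3LYP-D3/TZVP in the gas phase goes with the shorter N7-C9 distance at the transition state.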